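`N#CC[CH:6]=[CH2:4].Clc1ccc([C:8](=[O:1])[O:2][OH:10])cc1`

Question: what happens to the oxygen transfer from a peracid to an alkene when the 4-chlorophenyl group on C8 is replaced by a pentafluorophenyl group?

Answer: the step as drawn for the 4-chlorophenyl member is `N#CC[CH:6]=[CH2:4].Clc1ccc([C:8](=[O:1])[O:2][OH:10])cc1>>N#CC[C@H:6]1[CH2:4][O:10]1.Clc1ccc([C:8]([OH:1])=[O:2])cc1`. The alkene carbon C6 carries the cyanomethyl chain, and C4 is a methylene end. O10 is the outer oxygen of the peroxy unit and holds H10. O2 joins O10 to C8, and C8 also carries the carbonyl oxygen O1 and the aryl ring. C4-O10, C6-O10 and H10-O1 form, while O10-H10 and O10-O2 break. The second peracid is `[O:1]=[C:8]([O:2][OH:10])c1c(F)c(F)c(F)c(F)c1F`, with five fluorines on the ring, and the alkene is the same in both members. The varied group thus stands on C8, an atom that neither gains nor loses a bond as drawn. C8 stands next to O1 and O2, and O2 stands between it and O10.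

The forecaster pictured an electrophilic transfer of O10 to the alkene. The forecaster reasoned that the whole difference had to come from the peracid. Five fluorines should pull electron density from C8 far more strongly than one para chlorine. The pentafluorophenyl peracid should then be the stronger electrophile and should expel the better leaving group. The forecaster expected the pentafluorophenyl member to have the lower barrier. It guessed a size for the gap as well.

The level is ωB97M-V/def2-TZVP//B3LYP-D3(BJ)/def2-SVP in the gas phase, the energies are given in electronic energy and a barrier is counted from the separated molecules, unless something else is named. On the direction of the effect, the blind forecast that the pentafluorophenyl member would have the lower barrier holds: the barrier in electronic energy above the separated molecules at ωB97M-V/def2-TZVP//B3LYP-D3(BJ)/def2-SVP in the gas phase for the 4-chlorophenyl member, 26.0 kcal/mol, is higher than that for the pentafluorophenyl member, 24.3 kcal/mol. The barrier in electronic energy above the separated molecules at ωB97M-V/def2-TZVP//B3LYP-D3(BJ)/def2-SVP in the gas phase of the pentafluorophenyl member lies 1.7 kcal/mol below that of the 4-chlorophenyl member. The blind forecast of 3.0 kcal/mol for the gap by which the pentafluorophenyl member would lie below the other, both barriers taken in electronic energy above the separated molecules at ωB97M-V/def2-TZVP//B3LYP-D3(BJ)/def2-SVP in the gas phase, came out 1.3 kcal/mol too large, which counts as a hit.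

What do the two transition states look like? By bond order is meant the Wiberg bond order in the IAO basis, by charge the IAO charge, at B3LYP-D3(BJ)/def2-SVP. As for the position along the path, the transition state is early in both members. C8 carries O2, and O2 holds O10, so the next bond to ask about is O10-O2. At the transition state of the 4-chlorophenyl member, H10-O1 is less advanced than O10-O2, and at the transition state of the 4-chlorophenyl member, O10-O2 is further along than O10-H10. O10-O2 is further along than H10-O1 at the transition state of the pentafluorophenyl member, and at the transition state of the pentafluorophenyl member, O10-H10 is less advanced than O10-O2.

Then come the bonds to the alkene carbons, C4-O10 and C6-O10. At the transition state of the 4-chlorophenyl member, H10-O1 is less advanced than C4-O10, and at the transition state of the 4-chlorophenyl member, H10-O1 is less advanced than C6-O10. At the transition state of the pentafluorophenyl member, C4-O10 is further along than H10-O1, and at the transition state of the pentafluorophenyl member, C6-O10 is further along than H10-O1. For the two carbons of the pentafluorophenyl peracid's partner, C6-O10 and C4-O10 are about equally far along at the transition state of the pentafluorophenyl member.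

Beyond the single bonds, the two members are about the same in the mean share of their change in bond order that the several forming and breaking bonds have made, the charge on C4, the charge on C6, the charge on O10, the charge on H10, the charge on O2 and the synchronicity, all at the transition state. On O1, the oxygen of C8 that receives H10, the charge on O1 at the transition state of the 4-chlorophenyl member, -0.52 e, is more negative than that at the transition state of the pentafluorophenyl member, -0.49 e. For the step as a whole, the reaction energy in electronic energy between the separate, relaxed molecules of the two sides at ωB97M-V/def2-TZVP//B3LYP-D3(BJ)/def2-SVP in the gas phase for the 4-chlorophenyl member, -49.9 kcal/mol, and that for the pentafluorophenyl member, -50.5 kcal/mol, are about the same. Finally, the barrier in electronic energy above the separated molecules at B3LYP-D3(BJ)/def2-SVP in the gas phase for the 4-chlorophenyl member, 14.9 kcal/mol, is higher than that for the pentafluorophenyl member, 13.4 kcal/mol.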